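`O=[S@:6]1[O:9][CH2:2][CH:4]=[CH:5][C@@H:8]1Cc1ccccc1`

A benzyl group sits on C8, and C2 is a methylene end next to O9, in the step as drawn: `O=[S@:6]1[O:9][CH2:2][CH:4]=[CH:5][C@@H:8]1Cc1ccccc1>>O=[S:6]=[O:9].c1ccc(C/[CH:8]=[CH:5]/[CH:4]=[CH2:2])cc1`.

The step drawn here, read from left to right, is a retro-hetero-Diels-Alder loss of sulfur dioxide from a sultine to a diene.

What is the molecule on the left? The sultine `O=[S@:6]1[O:9][CH2:2][CH:4]=[CH:5][C@@H:8]1Cc1ccccc1` is a ring of six atoms, running S6, O9, C2, C4, C5, C8 and closed by the bond from C8 back to S6. C4 and C5 carry the ring's double bond. S6 bears a further oxygen outside the ring, doubly bonded, and C8 holds one hydrogen beside its benzyl group.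

What stands on the right? There are two molecules: sulfur dioxide, `O=[S:6]=[O:9]`, in which S6 carries O9 and its outer oxygen, and the open-chain diene `[CH2:2]=[CH:4]/[CH:5]=[CH:8]/Cc1ccccc1`, with C2, C4, C5 and C8 in a row.

Which bonds are gone, and which are new? C8-S6 breaks and C2-O9 breaks, which parts S6 and O9 from the four carbons. No pair of atoms apart on the left is joined on the right. C8-C5 rises to a double bond, C4-C2 rises to a double bond and O9-S6 rises to a double bond, while C5-C4 drops to a single bond.

What marks the reacting atoms on the right? The C8-C5 double bond is drawn trans, and C2 stands at the diene's unsubstituted end. S6 and C8 are stereocentres on the left, and neither is one on the right.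

The two levels differ in how the energy is computed, not in the structures: the geometries are those of B3LYP-D3(BJ)/def2-SVP; all energies are electronic energies in the gas phase; each reaction energy is taken between the separate, relaxed molecules of the two sides.

For this step the calculation gives a reaction energy of 15.0 kcal/mol at B3LYP-D3(BJ)/def2-SVP and of 3.3 kcal/mol at B3LYP-D3(BJ)/def2-TZVP, a shift of -11.7 kcal/mol.

In this class, with 326 steps counted, the same change of level shifts the reaction energy by -10.8 kcal/mol in the median, by -11.6 kcal/mol to -10.1 kcal/mol in eight of ten; this step is among those counted and lies under that span.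

For a further step of this class, the estimate of the reaction energy at B3LYP-D3(BJ)/def2-TZVP is the value at B3LYP-D3(BJ)/def2-SVP less 10.8 kcal/mol; 0.8 kcal/mol is the margin, that span's farthest reach from its median; the margin tells how well the one level can stand in for the other in this class, not how accurate either is.

For this step the rule yields 15.0 kcal/mol less 10.8 kcal/mol, that is 4.2 kcal/mol; at B3LYP-D3(BJ)/def2-TZVP the calculation gives 3.3 kcal/mol; the two values lie 0.9 kcal/mol apart, outside the margin.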